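Before any energy, what does the drawing itself show? The step is `O=[N+]([O-])c1cccc(/[N:1]=[CH:8]/[CH:2]=[CH:3]\[CH3:9])c1>>O=[N+]([O-])c1cccc([NH:1]/[CH:8]=[CH:2]\[CH:3]=[CH2:9])c1`. On the left, N1 carries a benzene ring with a nitro group meta to it, and N1 is double-bonded to C8. C8 bears one hydrogen and is joined to C2. C3 carries the methyl carbon C9, which holds H9. On the right, the former H9 is bonded to N1, and the chain ends in a methylene group at C9. The H9-C9 bond breaks and the H9-N1 bond forms. C8-N1 drops to a single bond, C3-C2 drops to a single bond, C2-C8 rises to a double bond and C9-C3 rises to a double bond. As drawn, from left to right, this step is a [1,5] sigmatropic shift of hydrogen from a methyl group, cis to the imine carbon and facing the lone pair of nitrogen, to the nitrogen of a 1-azadiene, giving a dienamine.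

Two things have to be known. How high is the saddle point of this shift, and how far does its number depend on the level that reports it? The saddle point and the minima on both sides were optimised at B3LYP-D3(BJ)/def2-SVP, and every other level here is a single point on those geometries. Here the level is B3LYP-D3(BJ)/def2-SVP in the gas phase, energies are told in electronic energy and a barrier is measured from the reactant at its lowest located minimum, save where something else is named.

The geometry's own level comes first, and the calculation gives a barrier that comes to 26.8 kcal/mol in electronic energy above the reactant at its lowest located minimum at B3LYP-D3(BJ)/def2-SVP in the gas phase. Beside it stands a reaction energy of 0.4 kcal/mol in electronic energy between the reactant and the product, each at its lowest located minimum at B3LYP-D3(BJ)/def2-SVP in the gas phase.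

What does the dispersion term contribute? At B3LYP-D3(BJ)/def2-SVP, in electronic energy, the D3(BJ) dispersion term lowers the barrier, counted from the reactant at its lowest located minimum, by 1.3 kcal/mol. The level that omits the term brings a barrier that comes to 28.1 kcal/mol in electronic energy above the reactant at its lowest located minimum at B3LYP/def2-SVP//B3LYP-D3(BJ)/def2-SVP in the gas phase. The two ends of the step come with a reaction energy of 0.7 kcal/mol in electronic energy between the reactant and the product, each at its lowest located minimum at B3LYP/def2-SVP//B3LYP-D3(BJ)/def2-SVP in the gas phase.

What happens when the basis set stays and the functional changes? Here the answer is a barrier that comes to 28.1 kcal/mol in electronic energy above the reactant at its lowest located minimum at ωB97X-D/def2-SVP//B3LYP-D3(BJ)/def2-SVP in the gas phase, next to a reaction energy of 0.8 kcal/mol in electronic energy between the reactant and the product, each at its lowest located minimum at ωB97X-D/def2-SVP//B3LYP-D3(BJ)/def2-SVP in the gas phase. How far is that from the opening number? From B3LYP-D3(BJ)/def2-SVP to ωB97X-D/def2-SVP//B3LYP-D3(BJ)/def2-SVP the barrier, counted from the reactant at its lowest located minimum, rises by 1.3 kcal/mol; both barriers are in electronic energy in the gas phase.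

And with a related functional on a different basis set? This time the same geometries yield a barrier that comes to 31.3 kcal/mol in electronic energy above the reactant at its lowest located minimum at ωB97M-V/def2-TZVP//B3LYP-D3(BJ)/def2-SVP in the gas phase, accompanied by a reaction energy of 3.0 kcal/mol in electronic energy between the reactant and the product, each at its lowest located minimum at ωB97M-V/def2-TZVP//B3LYP-D3(BJ)/def2-SVP in the gas phase. What separates this from the geometry's own level? From B3LYP-D3(BJ)/def2-SVP to ωB97M-V/def2-TZVP//B3LYP-D3(BJ)/def2-SVP the barrier, counted from the reactant at its lowest located minimum, rises by 4.5 kcal/mol; both barriers are in electronic energy in the gas phase.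

One functional remains, with two basis sets to check. The first of them delivers a barrier that comes to 32.2 kcal/mol in electronic energy above the reactant at its lowest located minimum at M06-2X/6-31G(d)//B3LYP-D3(BJ)/def2-SVP in the gas phase, paired with a reaction energy of 5.4 kcal/mol in electronic energy between the reactant and the product, each at its lowest located minimum at M06-2X/6-31G(d)//B3LYP-D3(BJ)/def2-SVP in the gas phase. What is the gap to the opening number? From B3LYP-D3(BJ)/def2-SVP to M06-2X/6-31G(d)//B3LYP-D3(BJ)/def2-SVP the barrier, counted from the reactant at its lowest located minimum, rises by 5.4 kcal/mol; both barriers are in electronic energy in the gas phase.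

What does the second basis set report? On those geometries it brings a barrier that comes to 30.5 kcal/mol in electronic energy above the reactant at its lowest located minimum at M06-2X/6-311+G(d,p)//B3LYP-D3(BJ)/def2-SVP in the gas phase, alongside a reaction energy of 2.2 kcal/mol in electronic energy between the reactant and the product, each at its lowest located minimum at M06-2X/6-311+G(d,p)//B3LYP-D3(BJ)/def2-SVP in the gas phase. One last check against the opening number remains. From B3LYP-D3(BJ)/def2-SVP to M06-2X/6-311+G(d,p)//B3LYP-D3(BJ)/def2-SVP the barrier, counted from the reactant at its lowest located minimum, rises by 3.7 kcal/mol; both barriers are in electronic energy in the gas phase.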